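Question: how does the bicyclic nitrile `N#CC12N=CC1(O)N2` open to the five-membered ring `N#Cc1ncc(O)[nH]1`, and where on the path does the top of the energy lie?

Start with the drawn structures. In the labelled reactant `N#C[C:4]12N[C:6]1(O)[CH:1]=[N:8]2`, C4 bears the cyano group and C6 bears the hydroxyl group. These two carbons are bonded to each other, and both are bonded to the bridging nitrogen that carries a hydrogen; these three atoms make a three-membered ring. C6 is also joined to C1, C1 is doubly bonded to N8, and N8 is joined to C4, which gives a four-membered ring. The bond C6-C4 belongs to both rings. In the product `N#C[c:4]1[nH][c:6](O)[cH:1][n:8]1` the bond C6-C4 breaks, and what remains is one five-membered ring.

What would one expect from the structures alone? The forecaster reasoned that cutting the shared bond would undo both small rings in a single motion. It reasoned that the electrons of this bond would join the carbon-nitrogen double bond and the lone pair of the ring nitrogen in one conjugated ring, so no intermediate should appear and the path should have a single stage. The forecaster thought that the hydroxyl group would support one end of the stretching bond and that the cyano group would support the other. It argued that the shared bond should already be weak in the reactant, so the climb was expected to be cheap for a carbon-carbon cleavage. The forecaster judged that the opening would release much energy, so the transition state should come early.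

Now the path itself, followed from the reactant end. Two conventions are needed: the level is B3LYP-D3(BJ)/def2-SVP in the gas phase and the energies are given in electronic energy, unless something else is named; a barrier is counted from the minimum at the reactant end of the path. In addition, the charges are IAO charges and the bond orders are of Wiberg's kind, in the IAO basis.

The thing to watch is the shared bond between the two substituted carbons. On the way up, 27% into the stretch of the path in which the bonds change, the electronic energy at B3LYP-D3(BJ)/def2-SVP in the gas phase stands at 12.4 kcal/mol above the minimum at the reactant end of the path; C6-C4 is 1.66 Å long (bond order 0.71).

Where is the top? According to the calculation, the transition state comes at 66% of the stretch of the path in which the bonds change. The climb to it comes out as a 19.7 kcal/mol barrier in electronic energy above the minimum at the reactant end of the path at B3LYP-D3(BJ)/def2-SVP in the gas phase. A single-point energy on the same geometries yields a 23.7 kcal/mol barrier in electronic energy above the minimum at the reactant end of the path at ωB97M-V/def2-TZVP//B3LYP-D3(BJ)/def2-SVP in the gas phase.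

Beyond the top, look again at the same bond: 74% into the stretch of the path in which the bonds change, the electronic energy at B3LYP-D3(BJ)/def2-SVP in the gas phase stands at 19.3 kcal/mol above the minimum at the reactant end of the path; C6-C4 is 1.95 Å long (bond order 0.34).

That leaves the three verdicts. On the height of the climb, the blind forecast of 18.0 kcal/mol for the barrier in electronic energy above the minimum at the reactant end of the path at B3LYP-D3(BJ)/def2-SVP in the gas phase came out 1.7 kcal/mol too low, which counts as a hit. The blind forecast that the transition state would be early does not hold: judged by how far the bond changes have come, the transition state is central. As to the form of the profile, the forecast that the path would run in one stage holds: the path runs in one stage.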